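The groups on and beside the reacting atoms can be read straight off the drawing: `C[C:3](=[CH2:8])[CH:5]=[O:4].C1[CH:7]=[CH:9]1>>C[C:3]1=[CH:5][O:4][C@H:9]2C[C@H:7]2[CH2:8]1`. The step drawn here, read from left to right, is a hetero-Diels-Alder reaction of a heterodiene with an alkene. The heterodiene is methacrolein, `[CH2:8]=[C:3](C)[CH:5]=[O:4]`. Its aldehyde carbon C5 carries one hydrogen and the oxygen O4, and it is bonded to C3, which bears a methyl group and the terminal methylene C8. The alkene is cyclopropene, `[CH:9]1=[CH:7]C1`: C7 and C9 each carry one hydrogen, and a ring methylene bonded to both completes the three-membered ring. The product, `C[C:3]1=[CH:5][O:4][C@H:9]2C[C@H:7]2[CH2:8]1`, is a bicycle, a six-membered ring holding one oxygen, fused at C7 and C9 to a three-membered ring. Two bonds form, C8-C7 and O4-C9. C7-C9, C8-C3 and C5-O4 each drop to a single bond, and C3-C5 rises to a double bond. In the product, O4 is the oxygen of an enol ether.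

Electronic energies in the gas phase are used throughout; both levels are run on one set of geometries, from B3LYP-D3(BJ)/def2-SVP; by reaction energy is meant the difference between the separate, relaxed molecules of the two sides. From B3LYP/def2-SVP to B3LYP-D3(BJ)/def2-SVP this step's reaction energy goes from -49.5 kcal/mol to -54.9 kcal/mol, a shift of -5.4 kcal/mol. Among the 174 steps counted for this class, the same change of level shifts the reaction energy by -6.8 kcal/mol in the median, by -8.8 kcal/mol to -5.6 kcal/mol in eight of ten; among those counted, this step lies over that span. For a further step of this class, its reaction energy at B3LYP/def2-SVP less 6.8 kcal/mol stands for the one at B3LYP-D3(BJ)/def2-SVP, usually to within 2.0 kcal/mol, that span's farthest reach from its median; what the margin covers is the shift's spread among the counted steps, not the error of either level. On this step: -49.5 kcal/mol less 6.8 kcal/mol gives -56.3 kcal/mol; the value computed at B3LYP-D3(BJ)/def2-SVP is -54.9 kcal/mol, a gap of 1.4 kcal/mol, inside the margin; a step beyond the span's end nearer the median can still lie inside the margin, which is the span's longer side.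

How often such an estimate holds was counted on some computed cases of the class; for further cases it may hold less often.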